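What could the forecaster see, and what not? The forecaster could see the two structures, the bonds that change, the level, the medium and what was asked. It could see no number of the calculation. The step as drawn is `CCC[C:2]#[N+:6][S-:1].CO[C:9](C)=[CH2:8]>>CCC[C:2]1=[N:6][S:1][C@@:9](C)(OC)[CH2:8]1`. The step drawn here, read from left to right, is a 1,3-dipolar cycloaddition of a nitrile sulfide to an alkene. Partner A is `CCC[C:2]#[N+:6][S-:1]`, which bears S1, C2 and N6, and partner B is `[CH2:8]=[C:9](C)OC`, which bears C8 and C9.

Start with what anyone can read off these drawings. Partner A carries a formal positive charge on N6 and a formal negative charge on S1, and a propyl group sits on C2. In partner B, C8 is a methylene end joined by a double bond to C9, and C9 bears a methyl group and a methoxy group. Two bonds form, C2-C8 and S1-C9. As drawn, C8-C9 drops to a single bond, and C2-N6 drops from a triple to a double bond. The product as drawn holds a five-membered ring.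

The drawings leave three questions open: how long the two forming bonds are at the transition state, how far along the path that transition state lies, and how high the barrier is. The forecaster reasoned that C8 should attack C2 as the nucleophilic end of the alkene. It reasoned that the soft sulfur should end up on C9, where the methoxy oxygen could stabilise developing positive character. For C2-C8 it expected a distance typical of a forming carbon-carbon bond. The forecaster reasoned that sulfur forms long bonds and that the two substituents on C9 should keep S1-C9 at a long distance at the transition state. The forecaster judged the dipole reactive, and it thought the alkene should ease the barrier through a frontier-orbital match. It reasoned that a strongly exothermic step should pass an early transition state and meet a barrier to match.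

Each of these claims needs a number behind it. Is there one saddle point to speak of at all? The calculation locates one with a single imaginary frequency of 340i cm-1, and along the path the bonds change in one stage.

How long is the carbon-carbon contact at that point? The optimised structure has C2-C8 at 2.16 Å at the transition state. The forecast of 2.20 Å for C2-C8 was 0.04 Å too long, which counts as a hit.

And the contact to sulfur? Here the computed geometry has S1-C9 at 3.06 Å. The forecast of 2.58 Å for S1-C9 was 0.48 Å too short.

What do those lengths stand against? The path ends with C2-C8 at 1.51 Å at the product end of the path and S1-C9 at 1.89 Å.

Lengths are one measure, and a sceptic wants a second one, the bond order. The charges are IAO charges and the bond orders are of Wiberg's kind, in the IAO basis, at B3LYP-D3(BJ)/def2-SVP. The saddle point carries C2-C8 with a bond order of 0.33 at the transition state and S1-C9 with a bond order of 0.16. The bonds already present in the partners stand at C2-N6 with a bond order of 2.19 and C8-C9 with a bond order of 1.52.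

How far have the new bonds come on their way to the product? C2-C8 has made 33% of its change in bond order, and S1-C9 has made 18% of its change in bond order. The same structure has a synchronicity of 0.71 at the transition state. On average the two forming bonds stand at 25% of their change in bond order at the transition state. The blind forecast that the transition state would be early holds: this is an early transition state.

That leaves the energy, and here the conventions must be fixed with care. Barriers are counted from the complex of the two partners; unless something else is named they are given in electronic energy, in the gas phase, at ωB97M-V/def2-TZVP//B3LYP-D3(BJ)/def2-SVP. What does it cost to bring the partners into their saddle-point shapes? For the dipole the calculation finds an electronic distortion energy of partner A of 14.5 kcal/mol at B3LYP-D3(BJ)/def2-SVP in the gas phase. The alkene comes with an electronic distortion energy of partner B of 7.0 kcal/mol at B3LYP-D3(BJ)/def2-SVP in the gas phase. What pays for this? Against these two costs stands an electronic interaction energy of -15.9 kcal/mol between the two distorted partners at the transition state at B3LYP-D3(BJ)/def2-SVP in the gas phase. The 14.5 kcal/mol of electronic energy to distort partner A, the 7.0 kcal/mol of electronic energy to distort partner B and the electronic interaction energy of -15.9 kcal/mol between them add up to the barrier of 5.6 kcal/mol in electronic energy above the separated molecules at B3LYP-D3(BJ)/def2-SVP in the gas phase.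

How does the step end? Its overall balance is a -41.1 kcal/mol reaction energy in electronic energy between the minima at the two ends of the path at ωB97M-V/def2-TZVP//B3LYP-D3(BJ)/def2-SVP in the gas phase.

What remains is the height of the step itself, and the computed path has a barrier in electronic energy above the complex of the two partners at ωB97M-V/def2-TZVP//B3LYP-D3(BJ)/def2-SVP in the gas phase that comes to 17.1 kcal/mol. The blind forecast of 14.0 kcal/mol for the barrier in electronic energy above the complex of the two partners at ωB97M-V/def2-TZVP//B3LYP-D3(BJ)/def2-SVP in the gas phase was 3.1 kcal/mol too low.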